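In `Brc1ccc([C:7]2=[CH:6][CH2:3][C:9](=[O:8])[CH2:4]2)cc1` a five-membered ring holds the carbonyl carbon C9, which bears O8 and is flanked by the two methylene carbons C3 and C4. C3 is joined to the alkene carbon C6, and C4 to the other alkene carbon C7, which carries the bromophenyl group. The products are `[O+:8]#[C-:9]` and the open-chain diene `Brc1ccc([C:7]([CH:6]=[CH2:3])=[CH2:4])cc1`, so the carbonyl unit leaves the ring as a separate molecule. For that to happen, C3-C9 breaks and C4-C9 breaks. Along the remaining carbon chain, C3-C6 rises to a double bond, C7-C4 rises to a double bond, and C6-C7 drops to a single bond, while in the departing carbonyl unit C9-O8 rises to a triple bond. The aryl group stays on C7 throughout and ends on an inner carbon of the diene. There is one reactant molecule and one saddle point, yet the height of that saddle point can be quoted in several ways. How high is the barrier, from which starting point is it counted, and what does each level of theory make of the same geometries? A convention comes before any figure: energies are given in electronic energy at ωB97M-V/def2-TZVP//B3LYP-D3(BJ)/def2-SVP in the gas phase, unless something else is named, and a barrier is counted from the reactant at its lowest located minimum. For the loss of the carbonyl unit the calculation finds a barrier in electronic energy above the reactant at its lowest located minimum at ωB97M-V/def2-TZVP//B3LYP-D3(BJ)/def2-SVP in the gas phase that comes to 56.1 kcal/mol. A second starting point is the minimum in which the path from the saddle point ends on the reactant side, and counting from there yields a barrier in electronic energy above the minimum at the reactant end of the path at ωB97M-V/def2-TZVP//B3LYP-D3(BJ)/def2-SVP in the gas phase that comes to 56.1 kcal/mol. Next comes the level of theory, with each shift taken against the level that supplied the geometry. With the other basis set, in electronic energy in the gas phase, the change from B3LYP-D3(BJ)/def2-SVP to B3LYP-D3(BJ)/6-31G(d)//B3LYP-D3(BJ)/def2-SVP lowers the barrier, counted from the reactant at its lowest located minimum, by 2.1 kcal/mol. With another functional, in electronic energy in the gas phase, the change from B3LYP-D3(BJ)/def2-SVP to PBE0-D3(BJ)/def2-SVP//B3LYP-D3(BJ)/def2-SVP raises the barrier, counted from the reactant at its lowest located minimum, by 7.2 kcal/mol. For a third alternative, in electronic energy in the gas phase, the change from B3LYP-D3(BJ)/def2-SVP to ωB97X-D/def2-TZVP//B3LYP-D3(BJ)/def2-SVP raises the barrier, counted from the reactant at its lowest located minimum, by 4.2 kcal/mol. Set side by side, keeping the structures of the saddle point and of the minima on both sides as B3LYP-D3(BJ)/def2-SVP gave them, the barrier in electronic energy above the reactant at its lowest located minimum in the gas phase is 54.4 kcal/mol at B3LYP-D3(BJ)/def2-SVP, 52.3 kcal/mol at B3LYP-D3(BJ)/6-31G(d), 61.6 kcal/mol at PBE0-D3(BJ)/def2-SVP, 58.6 kcal/mol at ωB97X-D/def2-TZVP and 56.1 kcal/mol at ωB97M-V/def2-TZVP.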